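`c1cc(ccc1CCC1[CH2:2][N:3]([CH2:6]1)[C:4](=[O:1])[CH:5]=[CH2:7])[C@@H](Nc1ncc2COC(=O)N(c2n1)CC)C`

Beside the amide nitrogen N3 sit the azetidine carbons C2 and C6, which tie that nitrogen into its ring, while at the other end of the axis the carbonyl carbon C4 carries the oxygen O1 and the vinyl group C5-C7. Here is the whole molecule: `c1cc(ccc1CCC1[CH2:2][N:3]([CH2:6]1)[C:4](=[O:1])[CH:5]=[CH2:7])[C@@H](Nc1ncc2COC(=O)N(c2n1)CC)C`. The ring carbon opposite N3 carries an ethylene tether to a benzene ring, and from the opposite position of that benzene ring a chiral carbon with a methyl group leads through an amine nitrogen to a pyrimidine fused with a cyclic carbamate, which has an ethyl group on its nitrogen. All of that lies well away from the amide, out past the azetidine. The step is a rotation about the carbon-nitrogen bond of a tertiary amide. The drawing gives the connections and leaves the shape open. Which ring carbon starts beside O1, and which ends there? Does N3 stay flat or fold as the carbonyl turns away from it? What does the axis bond itself do? Does the vinyl group stay in line with the carbonyl, or does it go its own way? How tall is the saddle, and does the step end level with its start? The origin of geometries and energies is the neural network potential OrbMol v2. Take the ring carbons first. C6 and C2 trade places: C6 is on the side of O1 in the form it leaves, C2 in the form it reaches. The dihedral angle O1-C4-N3-C6 is about -15° in the form it leaves, 56° at the saddle point and about 145° in the form it reaches. The dihedral angle O1-C4-N3-C2 is about -140° in the form it leaves, -46° in the transition state and about 20° in the form it reaches. At the saddle point both groups on N3 lean toward O1, one on each face of the carbonyl plane. Now the nitrogen and the bonds around it. The sum of the three bond angles at N3 reads about 320° at the saddle, against 344° in the form it leaves and 346° in the form it reaches. C4-N3 moves from 1.36 Å through 1.44 Å at the saddle to 1.36 Å. C4-O1 runs from 1.22 Å through 1.21 Å at the saddle to 1.22 Å. OrbMol v2 approximates ωB97M-V with def2-TZVPD. The vinyl group is the last part to read. C5-C4 turns as well on the way. In the form it leaves the departure from flat about C5-C4 is about 30°, at the saddle point about 5°, in the form it reaches about 25°. C4-C5 is 1.49 Å in the form it leaves, 1.48 Å in the transition state and 1.49 Å in the form it reaches. The scale is gas-phase electronic energy, from the starting minimum, where nothing else is named. The path crosses a saddle point 14.0 kcal/mol above the start in electronic energy and amounts to a barrier of 14.1 kcal/mol in free energy (298 K, one atmosphere, low modes treated after Grimme). The path was traced from a single initial conformer. The step ends 3.6 kcal/mol above its start in electronic energy. The free energy of the step at 298 K comes to 2.9 kcal/mol. The form reached then faces a barrier of 10.4 kcal/mol in electronic energy for the way back. Only one of the two ways over the top was calculated.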